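What the forecaster could see was the pair of drawn structures, `COC(C)C(N)(O)CN` and `COC(N)(O)C(C)CN`, the four bonds that change, and the level and medium of the calculation to come. What it could not see was any energy, length or bond order. As labelled, the step reads `C[O:3][CH:1](C)[C:2](N)(O)[CH2:7]N>>C[O:3][C:2](N)(O)[CH:1](C)[CH2:7]N`. The methoxy oxygen O3 sits on C1 in the reactant and on C2 in the product. The aminomethyl carbon C7 goes the opposite way. C1-O3 breaks and C2-C7 breaks, while C2-O3 forms and C1-C7 forms. C1 also carries a methyl group, and C2 carries an amino and a hydroxy group. The reacting atoms C1, C2, O3 and C7 make up a ring of four atoms at the transition state.

From this exchange of two groups across one carbon-carbon bond, the forecaster reasoned that both migrating atoms would have to bridge C1 and C2 at once. It reasoned that two sigma bonds should stretch together on an uncharged saturated skeleton, and that neither migrating group should be good at bridging. The lone pairs of the methoxy oxygen were expected to help somewhat, whereas the aminomethyl carbon was mistakenly thought to bring no stabilising feature of its own, when in fact the lone pair of its amino group can stabilise positive or radical character on that carbon. The forecaster thought that the amino and hydroxy groups on C2 could support positive character there, but it reasoned that the arriving methoxy group would put electron density on that carbon. The barrier was therefore expected to be of the size the forecaster associated with dyotropic exchanges. For the oxygen the forecaster pictured a symmetric bridge, so the breaking and the forming carbon-oxygen contacts should be equally long and stretched beyond a normal single bond. The forecaster judged the step close to thermoneutral, so the transition state should lie midway between reactant and product.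

The geometry comes before the energy. For the departing oxygen, the optimised structures show C1-O3 measuring 1.42 Å at the reactant end of the path and C1-O3 measuring 1.93 Å at the transition state. On this breaking bond, the forecast of 1.95 Å for C1-O3 is 0.02 Å longer than the calculated value and counts as a hit. The other arm of the oxygen bridge is found as C2-O3 measuring 2.42 Å, against C2-O3 measuring 1.42 Å at the product end of the path. The blind forecast of 1.95 Å for C2-O3 at the transition state is 0.47 Å shorter than the calculated value. The carbon bridge at the same saddle point has C1-C7 measuring 2.21 Å and C2-C7 measuring 2.39 Å.

How far each bond has come needs a convention: by bond order is meant the Wiberg bond order in the IAO basis, by charge the IAO charge. In these terms C2-C7 stands at 82% of its change in bond order at the transition state, and C1-O3 stands at 61% of its change in bond order. For the two new bonds, C1-C7 stands at 36% of its change in bond order, and C2-O3 stands at 2% of its change in bond order. The spread among the four is condensed by the calculation into a synchronicity of 0.61 at the transition state. As an overall figure, the four forming and breaking bonds have made 45% of their change in bond order on average at the transition state. Regarding the position of the saddle point on the path, the blind forecast that the transition state would be central holds: this is a central transition state.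

The energy remains, and it too needs its convention: unless something else is named, an energy here is an electronic energy at B3LYP-D3(BJ)/def2-SVP in the gas phase, and a barrier is counted from the minimum at the reactant end of the path. The two ends of the path are separated by a reaction energy of -9.6 kcal/mol in electronic energy between the minima at the two ends of the path at B3LYP-D3(BJ)/def2-SVP in the gas phase. At this level the step is more downhill than the forecaster's guess of close to thermoneutral. For the climb to the saddle point the calculation finds a barrier in electronic energy above the minimum at the reactant end of the path at B3LYP-D3(BJ)/def2-SVP in the gas phase that comes to 76.5 kcal/mol. Set against this value, the blind forecast of 52.0 kcal/mol for the barrier in electronic energy above the minimum at the reactant end of the path at B3LYP-D3(BJ)/def2-SVP in the gas phase lies 24.5 kcal/mol under the calculated value. B3LYP-D3(BJ)/def2-SVP puts this step's barrier too low: on the same geometries ωB97M-V/def2-TZVP gives 86.3 kcal/mol.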